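`CC(=O)OC[C@@H:8]1[O:2][C:6](=O)[C:7]1(C)C`

The bonds that have to be made and broken all lie among the labelled atoms O2, C6, C7 and C8 of `CC(=O)OC[C@@H:8]1[O:2][C:6](=O)[C:7]1(C)C>>CC(=O)OC[CH:8]=[O:2].C[C:7](C)=[C:6]=O`. The step drawn here, read from left to right, is a [2+2] cycloreversion of a beta-lactone to a ketene and a carbonyl compound.

Two bonds break, C7-C8 and O2-C6. The other two ring bonds stay between the same atoms: C7-C6 rises to a double bond, and C8-O2 rises to a double bond. The reactant holds these four bonds in a four-membered ring of one oxygen and three carbons. C6 is the carbonyl carbon of the lactone: it bears an exocyclic oxygen through a double bond and is singly bonded to the ring oxygen O2 and to C7. C7 is a quaternary carbon with two methyl groups, joined within the ring to C6 and C8. C8 bears one hydrogen and a side chain, a methylene group that carries the oxygen of an acetate ester, and it is the one stereocentre of the molecule. The acetate ester stands outside the set of changing bonds, as do the two methyl groups on C7.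

In the products the ring is gone, and two molecules stand in its place. C7 and C6 now make up dimethylketene, with C7 bearing the two methyl groups and C6 bearing double bonds to C7 and to its oxygen. C8 and O2 now make up an aldehyde group, with C8 bearing its hydrogen, the side chain and a double bond to O2, and the stereocentre is lost.

B3LYP-D3(BJ)/def2-SVP, gas phase, for energies, geometries and harmonic frequencies alike; in this class one molecule passes through the saddle point, and both barriers count from the reactant at its lowest located minimum. Added here is the change in zero-point energy, the energy that a molecule's vibrations keep even at absolute zero. The barrier goes from 55.3 kcal/mol in electronic energy to 52.2 kcal/mol with zero-point energy: by -3.1 kcal/mol. Four in five of 166 counted reactions of the class show a correction from -3.5 kcal/mol to -2.6 kcal/mol, median -3.0 kcal/mol. Among these reactions a correction of -3.0 kcal/mol brought the electronic barrier to the one with zero-point energy, within a margin of 0.5 kcal/mol, in at least four cases in five. Here: 52.3 kcal/mol with the median correction, 52.2 kcal/mol by the calculation: 0.1 kcal/mol apart, inside the margin.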